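Before any energy is quoted, what has to happen to the bonds? In `C[CH:7]1[CH2:4][O:9][CH2:8][CH:2]1N` the bonds C4-O9 and C2-C7 break, and C8-H8 breaks as well. One new bond, C2-H8, forms. C8-O9 rises to a double bond, and C7-C4 rises to a double bond too. The whole change is `C[CH:7]1[CH2:4][O:9][CH2:8][CH:2]1N>>N[CH2:2][CH:8]=[O:9].C[CH:7]=[CH2:4]`. The ring of five atoms drawn in the reactant falls apart into two molecules: `NCC=O`, which keeps the amino group and carries the carbonyl group, and `C=CC`, which keeps the methyl group.

How are these changes arranged at the saddle point? There the reacting atoms form a ring of six atoms: C2, H8, C8, O9, C4 and C7. The hydrogen H8 travels from C8 to its neighbour C2 within that ring.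

A sceptic then asks what a barrier for such a step means. A barrier is a number at some level, counted from some starting point, so both have to be fixed. The convention is this: energies are given in electronic energy at B3LYP-D3(BJ)/def2-SVP in the gas phase, unless something else is named, and a barrier is counted from the minimum at the reactant end of the path. The saddle point and the minima on both sides of it were optimised at B3LYP-D3(BJ)/def2-SVP; every other level is a single point on those geometries.

How high is the climb at the geometry's own level, and what do the other three levels give? In the calculation, on the geometries optimised at B3LYP-D3(BJ)/def2-SVP, the saddle point's and those of the minima on both sides, the barrier in electronic energy above the minimum at the reactant end of the path in the gas phase comes to 71.5 kcal/mol at B3LYP-D3(BJ)/def2-SVP, 71.3 kcal/mol at B3LYP/def2-SVP, 78.1 kcal/mol at M06-2X/def2-TZVP and 77.4 kcal/mol at ωB97M-V/def2-TZVP.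

Where does the path end in energy? The geometry's own level yields a 20.9 kcal/mol reaction energy in electronic energy between the minima at the two ends of the path at B3LYP-D3(BJ)/def2-SVP in the gas phase. With the dispersion term left out, the result is an 18.8 kcal/mol reaction energy in electronic energy between the minima at the two ends of the path at B3LYP/def2-SVP//B3LYP-D3(BJ)/def2-SVP in the gas phase. The next level has a 23.1 kcal/mol reaction energy in electronic energy between the minima at the two ends of the path at M06-2X/def2-TZVP//B3LYP-D3(BJ)/def2-SVP in the gas phase. The remaining level has a 22.4 kcal/mol reaction energy in electronic energy between the minima at the two ends of the path at ωB97M-V/def2-TZVP//B3LYP-D3(BJ)/def2-SVP in the gas phase.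

What do the differences in the barrier amount to, taken against the geometry's own level? What does the dispersion term do by itself? Here, at B3LYP-D3(BJ)/def2-SVP, in electronic energy, the D3(BJ) dispersion term moves the barrier, counted from the minimum at the reactant end of the path, by 0.2 kcal/mol, which counts as about the same. And the two levels with the other basis set? For one of them, going from B3LYP-D3(BJ)/def2-SVP to M06-2X/def2-TZVP//B3LYP-D3(BJ)/def2-SVP, in electronic energy in the gas phase, raises the barrier, counted from the minimum at the reactant end of the path, by 6.6 kcal/mol. For the other, going from B3LYP-D3(BJ)/def2-SVP to ωB97M-V/def2-TZVP//B3LYP-D3(BJ)/def2-SVP, in electronic energy in the gas phase, raises the barrier, counted from the minimum at the reactant end of the path, by 6.0 kcal/mol.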